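What changes in this chlorinated lactone, and how high is its barrier?

Start with what sits on the reacting atoms in the drawing: `O=[C:4]1[O:9][CH2:7][C@@H:1]1Cl>>O=[C:4]=[O:9].Cl[CH:1]=[CH2:7]`. The step drawn here, read from left to right, is a loss of carbon dioxide from a beta-lactone ([2+2] cycloreversion to an alkene). C1 carries the chlorine and one hydrogen and is the one stereocentre drawn; C7, next to it, is a methylene carbon bonded to the ring oxygen O9; C4 is the carbonyl carbon, bonded to C1 and O9. These four atoms make up the four-membered ring of `O=[C:4]1[O:9][CH2:7][C@@H:1]1Cl`. The C1-C4 bond breaks, and the C7-O9 bond breaks. O9-C4 rises to a double bond in carbon dioxide, `O=[C:4]=[O:9]`, where C4 stands between its two oxygens. C1-C7 rises to a double bond in chloroethene, `[CH2:7]=[CH:1]Cl`, where C1 carries the chlorine and C7 two hydrogens.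

One level serves throughout, B3LYP-D3(BJ)/def2-SVP, and the energies are electronic; barriers are heights above the reactant at its lowest located minimum; every structure stays as optimised in the gas phase; a solvent model changes the energy alone. In the gas phase this step's barrier is 41.3 kcal/mol; in a conductor-like polarizable continuum model of toluene it is 40.8 kcal/mol, a shift of -0.5 kcal/mol with the change of medium. Taking the 172 counted steps of the class together, a median shift of -2.1 kcal/mol is found, and a span of -3.5 kcal/mol to -0.3 kcal/mol for eight of ten; this step is one of the counted; it lies within that span. Turning to a further step of this class, take 2.1 kcal/mol off its barrier in the gas phase to estimate the one in the conductor-like model of toluene; the margin that goes with the estimate is 1.8 kcal/mol, the span's greatest distance from the median; the margin is on the shift alone, not on how true the continuum model is; with 1.8 kcal/mol of margin on 2.1 kcal/mol, eight cases of ten share the sign of the shift, while its size runs from -3.5 kcal/mol to -0.3 kcal/mol. For the step at hand, 41.3 kcal/mol less 2.1 kcal/mol gives 39.2 kcal/mol; the barrier computed in the conductor-like model of toluene is 40.8 kcal/mol, a distance of 1.6 kcal/mol, inside the margin; the barrier in the gas phase, left as it is, lies 0.5 kcal/mol from the value computed in the conductor-like model of toluene: nearer than the rule's estimate.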